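Start with what sits on and next to the reacting atoms: `[CH2:9]=[S+:4][O-:7].C/[CH:2]=[CH:1]\c1ccncc1>>C[C@@H:2]1[O:7][S:4][CH2:9][C@@H:1]1c1ccncc1`. The step drawn here, read from left to right, is a 1,3-dipolar cycloaddition of a sulfine (a thiocarbonyl oxide) to an alkene.

The sulfine `[CH2:9]=[S+:4][O-:7]` has three heavy atoms in a row. C9 is a methylene end carrying two hydrogens, and it is double-bonded to S4. S4 carries the formal plus charge and has no substituent beyond C9 and O7. O7 is a terminal oxygen with the formal minus charge. The alkene `C/[CH:2]=[CH:1]\c1ccncc1` has one hydrogen on each of its two double-bond carbons, and beyond that its two ends differ. C2 carries a methyl group. C1 carries a pyridine ring, attached through the ring carbon across from the ring nitrogen. The methyl group and the pyridine ring are drawn cis across C1-C2.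

The two ends of the sulfine meet the two ends of the alkene: C9 goes to the carbon bearing the ring, and O7 goes to the carbon bearing the methyl group. C9-C1 forms and O7-C2 forms. C9-S4 drops to a single bond, and C1-C2 drops to a single bond. At the saddle point the reacting atoms form a ring of five atoms, and the transition state is the exo one.

The product `C[C@@H:2]1[O:7][S:4][CH2:9][C@@H:1]1c1ccncc1` has a new saturated ring of five atoms, running C2, O7, S4, C9, C1, with no formal charge left on sulfur or oxygen. In it C1 bears the pyridine ring and a hydrogen, C2 bears the methyl group and a hydrogen, and both carbons are drawn as defined stereocentres.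

Both barriers are electronic energies in the gas phase, counted from the separated molecules, on geometries from B3LYP-D3(BJ)/def2-SVP. 8.6 kcal/mol at B3LYP-D3(BJ)/def2-SVP, 19.6 kcal/mol at ωB97M-V/def2-TZVP: this step's barrier moves by +11.0 kcal/mol between the two. Among the 423 steps of its class computed alike the median move is +11.7 kcal/mol; between +10.7 kcal/mol and +12.6 kcal/mol lie eight of ten: this step lies inside that span. A next step of this class computed alike: its barrier at B3LYP-D3(BJ)/def2-SVP plus the class's median, give or take 1.0 kcal/mol, is what to expect at ωB97M-V/def2-TZVP: it held in eight of ten or more of these steps. Held against this step: the sum, 20.3 kcal/mol, lies 0.7 kcal/mol from the barrier at ωB97M-V/def2-TZVP, 19.6 kcal/mol: inside the allowance.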